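Two bonds have to break in `CC(=O)OC[C:6]1=[CH:1][C@H:3](C)[N:5]=[N:2][CH2:9]1>>CC(=O)OC[C:6](/[CH:1]=[CH:3]\C)=[CH2:9].[N:5]#[N:2]`: C3-N5 and C9-N2, the ring bonds that tie the nitrogen pair to carbon. The right-hand side shows no connection between atoms that were unbonded on the left, and what remains is a change of bond order. N2-N5 rises to a triple bond, C3-C1 rises to a double bond and C6-C9 rises to a double bond, while C1-C6 drops to a single bond. The reactant is a six-membered ring of four carbons and two nitrogens. A methyl group stands on C3, and C6 carries a methylene group linked to the oxygen of an acetate ester. On the product side, N2 and N5 have left as one molecule, and the remaining carbons form an open chain running C9, C6, C1, C3, with C9 as a methylene end and the methyl group still on C3. The step drawn here, read from left to right, is a retro-Diels-Alder loss of dinitrogen from a 3,6-dihydropyridazine to a diene.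

The saddle point and the minima on both sides were optimised at B3LYP-D3(BJ)/def2-SVP, and every other level named here is a single point on those structures. How high is the barrier of this step, what separates its two sides in energy, and how far do these numbers differ from level to level? What follows is electronic energy at B3LYP-D3(BJ)/def2-SVP in the gas phase wherever nothing else is named, with each barrier counted from the reactant at its lowest located minimum. For the saddle point, the calculation finds a barrier of 13.4 kcal/mol in electronic energy above the reactant at its lowest located minimum at B3LYP-D3(BJ)/def2-SVP in the gas phase. The two sides of the step are separated by a reaction energy in electronic energy between the separate, relaxed molecules of the two sides at B3LYP-D3(BJ)/def2-SVP in the gas phase that comes to -28.4 kcal/mol.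

The single points start with B3LYP/6-31G(d). What does the step look like there? This single point gives a barrier of 14.1 kcal/mol in electronic energy above the reactant at its lowest located minimum at B3LYP/6-31G(d)//B3LYP-D3(BJ)/def2-SVP in the gas phase. For the two sides, the step has a reaction energy in electronic energy between the separate, relaxed molecules of the two sides at B3LYP/6-31G(d)//B3LYP-D3(BJ)/def2-SVP in the gas phase that comes to -30.3 kcal/mol. In electronic energy in the gas phase, the change from B3LYP-D3(BJ)/def2-SVP to B3LYP/6-31G(d)//B3LYP-D3(BJ)/def2-SVP moves the barrier, counted from the reactant at its lowest located minimum, by 0.7 kcal/mol, which counts as about the same.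

Next comes PBE0-D3(BJ)/def2-SVP, which keeps the basis set of the geometry's level. The saddle point now stands at a barrier of 17.9 kcal/mol in electronic energy above the reactant at its lowest located minimum at PBE0-D3(BJ)/def2-SVP//B3LYP-D3(BJ)/def2-SVP in the gas phase. The step carries a reaction energy in electronic energy between the separate, relaxed molecules of the two sides at PBE0-D3(BJ)/def2-SVP//B3LYP-D3(BJ)/def2-SVP in the gas phase that comes to -20.3 kcal/mol. In electronic energy in the gas phase, the change from B3LYP-D3(BJ)/def2-SVP to PBE0-D3(BJ)/def2-SVP//B3LYP-D3(BJ)/def2-SVP raises the barrier, counted from the reactant at its lowest located minimum, by 4.5 kcal/mol.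

The remaining two levels share one basis set, which differs from that of the geometry's level. What do they give for the same structures? The calculation with ωB97M-V/def2-TZVP arrives at a barrier of 17.8 kcal/mol in electronic energy above the reactant at its lowest located minimum at ωB97M-V/def2-TZVP//B3LYP-D3(BJ)/def2-SVP in the gas phase. Its value for the two sides is a reaction energy in electronic energy between the separate, relaxed molecules of the two sides at ωB97M-V/def2-TZVP//B3LYP-D3(BJ)/def2-SVP in the gas phase that comes to -31.9 kcal/mol. In electronic energy in the gas phase, the change from B3LYP-D3(BJ)/def2-SVP to ωB97M-V/def2-TZVP//B3LYP-D3(BJ)/def2-SVP raises the barrier, counted from the reactant at its lowest located minimum, by 4.4 kcal/mol. The last of the single points gives the saddle point a barrier of 18.4 kcal/mol in electronic energy above the reactant at its lowest located minimum at ωB97X-D/def2-TZVP//B3LYP-D3(BJ)/def2-SVP in the gas phase. The two sides show a reaction energy in electronic energy between the separate, relaxed molecules of the two sides at ωB97X-D/def2-TZVP//B3LYP-D3(BJ)/def2-SVP in the gas phase that comes to -30.8 kcal/mol. In electronic energy in the gas phase, the change from B3LYP-D3(BJ)/def2-SVP to ωB97X-D/def2-TZVP//B3LYP-D3(BJ)/def2-SVP raises the barrier, counted from the reactant at its lowest located minimum, by 5.0 kcal/mol.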